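Take the bonds in `CS[CH:9]=[C:5]=O.CS[CH:8]=[C:1]=O>>CS[C@H:9]1[C:5](=O)[C@H:8](SC)[C:1]1=O`: C9-C1 and C5-C8 form, and C9-C5 and C8-C1 each drop to a single bond, with none drawn as breaking outright. The step drawn here, read from left to right, is a [2+2] cycloaddition of two ketenes to a cyclobutane-1,3-dione. What are you looking at on the left? Two molecules of one ketene, `CSC=C=O`, and the labels tell them apart. One has C9, which carries a hydrogen and a methylthio group and is doubly bonded to the carbonyl carbon C5. The other has C8 in that place, with the same two substituents, doubly bonded to the carbonyl carbon C1. Where does each new bond go? Each ties a sulfur-bearing carbon to the carbonyl carbon of the other molecule. And what is on the right? A four-membered ring, `CS[C@H:9]1[C:5](=O)[C@H:8](SC)[C:1]1=O`, running C9, C5, C8, C1 and back to C9. Its C5 and C1 are ketone carbons, each with a double bond to oxygen, and its C9 and C8 are stereocentres, each with a hydrogen and a methylthio group. All barriers rest on electronic energies from B3LYP-D3(BJ)/def2-SVP; each barrier stands above the separated molecules; the structures are the gas-phase ones throughout, and a solvent model is laid on them in single-point calculations. For this step the calculation gives a barrier of 13.5 kcal/mol in the gas phase and of 11.8 kcal/mol in a conductor-like polarizable continuum model of toluene; that makes a shift of -1.7 kcal/mol. Looking at all 51 counted steps of this class, the shift of the barrier has -2.5 kcal/mol as its median and -3.5 kcal/mol to -1.7 kcal/mol as the span of eight in ten; this step is one of the counted; it lies at the upper edge of that span. With a further step of the class in view, to get the barrier in the conductor-like model of toluene, take 2.5 kcal/mol off the one in the gas phase; the margin that goes with the estimate is 1.0 kcal/mol (so far does the span reach from its median); the margin tells how well the one medium's barrier can stand in for the other's, nothing on the continuum model's accuracy. On the present step 13.5 kcal/mol less 2.5 kcal/mol comes out at 11.0 kcal/mol; the calculation in the conductor-like model of toluene gives 11.8 kcal/mol; the two lie 0.8 kcal/mol apart, inside the margin; had nothing been taken off, 1.7 kcal/mol would lie between the two.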